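I start with what is drawn. One partner is `c1ccc([N-:8][N+:2]#[CH:4])cc1`. Its chain runs C4, N2, N8. C4 is the end carbon and carries one hydrogen. N2 stands in the middle and bears the formal plus charge. N8 is the other end, with the formal minus charge and a phenyl group on it. The other partner is `CC(=O)[C:7](C)=[CH2:1]`. Its double bond joins C1 and C7. C1 is a bare methylene end. C7 carries a methyl group and an acetyl group. That is my inventory of the reacting atoms, and I keep it.

Now the fork. The three-atom chain can meet the double bond in two ways, and I write out both. One is the substituted carbon at carbon path: `c1ccc([N-:8][N+:2]#[CH:4])cc1.CC(=O)[C:7](C)=[CH2:1]>>CC(=O)[C@@:7]1(C)[CH:4]=[N:2][N:8](c2ccccc2)[CH2:1]1`. Here C4-C7 forms and N8-C1 forms. The other is the substituted carbon at nitrogen path: `c1ccc([N-:8][N+:2]#[CH:4])cc1.CC(=O)[C:7](C)=[CH2:1]>>CC(=O)[C@:7]1(C)[N:8](c2ccccc2)[N:2]=[CH:4][CH2:1]1`. Here C4-C1 forms and N8-C7 forms. Two bonds form on each path. C1-C7 drops to a single bond and N2-C4 drops from a triple to a double bond on each path. Each product holds a five-membered ring. The two products differ in what C7 is bonded to: C4 in one, N8 in the other.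

What would someone expect from the structures alone? The forecaster reasoned that the highest occupied orbital of the chain would have its largest coefficient on C4. It reasoned that the lowest unoccupied orbital of the other partner would be concentrated on C1. The forecaster expected that this frontier match would bring C4 to C1 and N8 to C7. The forecaster argued that joining C4 to C7 would force C4 onto a carbon about to become quaternary. The forecaster expected that the substituted carbon at nitrogen path would have the lower barrier. The forecaster judged that a clear margin should remain between the two barriers.

Energies come in here, and with them the convention: unless something else is named, barriers are counted from the separated molecules and given in electronic energy, in the gas phase, at ωB97M-V/def2-TZVP//B3LYP-D3(BJ)/def2-SVP. On the order of the two barriers, the blind forecast that the substituted carbon at nitrogen path would have the lower barrier holds: the barrier in electronic energy above the separated molecules at ωB97M-V/def2-TZVP//B3LYP-D3(BJ)/def2-SVP in the gas phase on the substituted carbon at carbon path, 4.4 kcal/mol, is higher than that on the substituted carbon at nitrogen path, 1.3 kcal/mol. The blind forecast of 3.0 kcal/mol for the gap by which the substituted carbon at nitrogen path would lie below the other, both barriers taken in electronic energy above the separated molecules at ωB97M-V/def2-TZVP//B3LYP-D3(BJ)/def2-SVP in the gas phase, came out 0.1 kcal/mol too small, which counts as a hit.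

Both barriers now stand. The substituted carbon at nitrogen path is favoured over the substituted carbon at carbon path, of the paths computed. I write the gap down once more as its own statement: the barrier in electronic energy above the separated molecules at ωB97M-V/def2-TZVP//B3LYP-D3(BJ)/def2-SVP in the gas phase of the substituted carbon at carbon path lies 3.1 kcal/mol above that of the substituted carbon at nitrogen path.

Now I go to the transition states. In each, the reacting atoms form a ring of five atoms, and the carbonyl of the acetyl group is s-trans to the reacting C1-C7 double bond. I fix my terms before reading bonds and charges: charges are IAO charges and bond orders are Wiberg bond orders in the IAO basis, at B3LYP-D3(BJ)/def2-SVP. The transition state is early in both paths.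

How evenly do the two new bonds come in? The synchronicity at the transition state of the substituted carbon at nitrogen path, 0.62, is smaller than that at the transition state of the substituted carbon at carbon path, 0.99. On the substituted carbon at carbon path I can say one thing more: N8-C1 and C4-C7 are about equally far along at the transition state of the substituted carbon at carbon path.

Next I read the charges on the three carbons. On the substituted carbon at carbon path the calculation has C4 with a charge of -0.11 e at the transition state of the substituted carbon at carbon path, C7 with a charge of -0.04 e and C1 with a charge of -0.26 e. On the substituted carbon at nitrogen path the optimised structure has C4 with a charge of -0.13 e at the transition state of the substituted carbon at nitrogen path, C1 with a charge of -0.28 e and C7 with a charge of -0.02 e. The two paths are about the same in the mean share of their change in bond order that the two forming bonds have made and the charge on N8, all at the transition state.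

Now the products. The reaction energy in electronic energy between the separate, relaxed molecules of the two sides at ωB97M-V/def2-TZVP//B3LYP-D3(BJ)/def2-SVP in the gas phase on the substituted carbon at carbon path, -65.5 kcal/mol, is higher than that on the substituted carbon at nitrogen path, -67.5 kcal/mol.

One last look at the barriers: the barrier in electronic energy above the separated molecules at B3LYP-D3(BJ)/def2-SVP in the gas phase on the substituted carbon at carbon path, 1.1 kcal/mol, is higher than that on the substituted carbon at nitrogen path, -3.6 kcal/mol.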